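`[H]/[N:9]=[CH:7]/[C:8](=O)NC=C`

Notes to self: C8-N9 has to form and C8-C7 has to break, in `[H]/[N:9]=[CH:7]/[C:8](=O)NC=C>>[H]/[C-:7]=[NH+:9]/[C:8](=O)NC=C`. The class of this step gathers steps that start from one molecule, drawn from two public data sets and recomputed at one level, in each of which, as here, a carbon-nitrogen bond forms and a carbon-carbon bond breaks. In the steps of one class the same bonds change and the same ones share an atom; the members have at most 10 non-hydrogen atoms.

The reactant is one open-chain molecule with no formal charges. N9 is an imine nitrogen: it carries one hydrogen and a double bond to C7. C7 carries a hydrogen of its own and a single bond to C8. C8 is a carbonyl carbon, with a double bond to its oxygen and a single bond to an amide nitrogen. That nitrogen carries one hydrogen and a vinyl group. C7 is the neighbour of both N9 and C8, while N9 and C8 share no bond in the reactant, so the reacting atoms are C7, C8 and N9. At the saddle point C7, C8 and N9 form a ring of three atoms. In the product C8 bears N9, its oxygen and the amide nitrogen. C7 now bears only N9 and its hydrogen, along with a formal negative charge. N9 bears C7, C8, its hydrogen and a formal positive charge.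

Both barriers count from the minimum at the reactant end of the path, at B3LYP-D3(BJ)/def2-SVP in the gas phase, with geometries and harmonic frequencies of that level; in this class one molecule passes through the saddle point. At absolute zero the vibrations still hold energy, the zero-point energy; its change up to the saddle point corrects the electronic barrier. This step's barrier is 73.5 kcal/mol in electronic energy and 70.5 kcal/mol with zero-point energy: a correction of -3.0 kcal/mol. -2.1 kcal/mol is the median correction over 250 of the class's steps, and -3.1 kcal/mol to -1.7 kcal/mol holds four in five of them; the step told here lies inside that range. An estimate for a further step of the class: its electronic barrier with 2.1 kcal/mol taken off, give or take 1.0 kcal/mol; at least four counted steps in five bear that out. The rule's answer for this step is 71.4 kcal/mol, the calculated barrier 70.5 kcal/mol; they part by 0.9 kcal/mol: inside the margin.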